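Exam question: which bonds change in `C[C:3]#[N+:4][CH-:2]/[C:8](C)=[N:5]/c1cccc(Cl)c1>>C[c:3]1[n:4][cH:2][c:8](C)[n:5]1-c1cccc(Cl)c1`, and how high is the barrier of this step?

C3-N5 is the one bond that has to form, and no bond is drawn as breaking. The other changes are changes of bond order. In a drawing of the product with localised double bonds, C3-N4 drops from a triple to a double bond, C8-N5 drops to a single bond, and C2-C8 rises to a double bond. As drawn, from left to right, this step is a ring closure of a C-imidoyl nitrile ylide to an imidazole.

The chain runs C3, N4, C2, C8, N5, so joining its ends closes a ring. The imidazole product has a five-membered ring. C3 and C8 each carry a methyl group, N5 carries the chlorophenyl ring, and C2 carries a hydrogen. In the reactant as drawn, C2 has the formal negative charge and N4 the formal positive charge.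

Three questions are open. How far apart are the two ends of the new bond at the transition state? How far have the bonds changed there? Does charge shift on either end of the new bond on the way?

The calculation finds C3-N5 measuring 2.63 Å at the transition state, set against C3-N5 measuring 1.39 Å at the product end of the path. For the bonding, bond orders are Wiberg bond orders in the IAO basis and charges are IAO charges, at B3LYP-D3(BJ)/def2-SVP. C3-N5 has made 7% of its change in bond order at the transition state. Along the rest of the chain, the same structure has C2-C8 with a bond order of 1.19, C3-N4 with a bond order of 2.15 and C8-N5 with a bond order of 1.63. The saddle point is early.

Now the charges at the two ends of the new bond. The reactant carries 0.07 e on C3 at the reactant end of the path and -0.32 e on N5. The transition state carries 0.12 e on C3 at the transition state and -0.33 e on N5.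

That leaves the energies. Unless something else is named, an energy here is a free energy (low modes after Grimme, 1 atm) at ωB97M-V/def2-TZVP on geometries from B3LYP-D3(BJ)/def2-SVP in the gas phase, and a barrier is counted from the reactant at its lowest located minimum. How high is the barrier? The step has a barrier in free energy (low modes after Grimme, 1 atm) above the reactant at its lowest located minimum at ωB97M-V/def2-TZVP//B3LYP-D3(BJ)/def2-SVP in the gas phase that comes to 1.3 kcal/mol. Where does the step end? The ring closure has a reaction energy in free energy (low modes after Grimme, 1 atm) between the separate, relaxed molecules of the two sides at ωB97M-V/def2-TZVP//B3LYP-D3(BJ)/def2-SVP in the gas phase that comes to -59.1 kcal/mol.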